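`CC[S@:8]([CH2:3][CH3:7])=[N:1]C(=O)c1cccc(C#N)c1`

Exam question: which bonds change in this step, between which atoms, and where does its computed barrier stand within its class? On sulfur S8 of the reactant sit two ethyl groups and, by a double bond, nitrogen N1; N1 carries an aroyl group, made up of a carbonyl carbon bonded to N1 and, on that carbon, a benzene ring with a cyano group in the meta position. The step as drawn is `CC[S@:8]([CH2:3][CH3:7])=[N:1]C(=O)c1cccc(C#N)c1>>[CH2:7]=[CH2:3].CC[S:8][NH:1]C(=O)c1cccc(C#N)c1`. As drawn, from left to right, this step is a syn elimination of a sulfilimine over five centres, the nitrogen taking the beta hydrogen, giving an alkene and a sulfenamide. The ethyl group that reacts is the one labelled C3 and C7: C3 is its methylene carbon, bonded to S8, and C7 is its methyl carbon, which bears H7. N1, the atom that takes H7, has no hydrogen in the reactant, and its neighbours there are S8 and the carbonyl carbon. H7 passes from C7 to N1: H7-C7 breaks and H7-N1 forms. C3-S8 breaks as well, which frees C3 and C7 from sulfur, and C7-C3 rises to a double bond. That pair of carbons leaves as ethene, `[CH2:7]=[CH2:3]`. The other product, `CC[S:8][NH:1]C(=O)c1cccc(C#N)c1`, is the sulfenamide: S8 has two neighbours, an ethyl carbon and N1, with the sulfur-nitrogen bond drawn single where the reactant has it double, and N1 bears the former H7 and the carbonyl carbon. The structures are the gas-phase ones throughout, and a solvent model is laid on them in single-point calculations; one level serves throughout, B3LYP-D3(BJ)/def2-SVP, and the energies are electronic; each barrier stands above the reactant at its lowest located minimum. The barrier of this step is 26.7 kcal/mol in the gas phase, 28.5 kcal/mol in a conductor-like polarizable continuum model of acetonitrile; that makes a shift of +1.8 kcal/mol. In the class as counted, 75 steps, the median of the shifts is +3.2 kcal/mol, and +1.2 kcal/mol to +4.6 kcal/mol is the span of eight in ten; this step, itself counted, lies within that span. For a further step that belongs to this class, add 3.2 kcal/mol to its barrier in the gas phase to estimate the one in the conductor-like model of acetonitrile, in most cases within 2.0 kcal/mol (so far does the span reach from its median); no error of a continuum model is in that margin, only the spread of the shift; more than half of the median shift is margin here (2.0 kcal/mol of 3.2 kcal/mol): the direction carries to a further step, the size much less so. This step's barrier by the rule is 26.7 kcal/mol plus 3.2 kcal/mol, which is 29.9 kcal/mol; the barrier computed in the conductor-like model of acetonitrile is 28.5 kcal/mol; the gap, 1.4 kcal/mol, lies inside the margin; the barrier in the gas phase, left as it is, lies 1.8 kcal/mol from the value computed in the conductor-like model of acetonitrile.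

How often such an estimate holds was counted on some computed cases of the class; for further cases it may hold less often.

This step's gas-phase barrier is better taken from ωB97M-V/def2-TZVP, which on the same geometries gives 36.9 kcal/mol.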